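What does the transition state of `CC[C:3]1=[CH:9][C:7](=O)[C@@H:4]1[Si](C)(C)C>>CC/[C:3]([CH:9]=[C:7]=O)=[CH:4]\[Si](C)(C)C` look like, and how high is its barrier?

The forecaster thought the trimethylsilyl group on C4 would be the group that mattered, with the ethyl group on C3 as a spectator that would scarcely touch the barrier. Let us set that thought beside the drawing. As drawn, from left to right, this step is an electrocyclic ring opening of a cyclobutenone to a vinylketene. The ring on the left has four atoms. Within it, C3 carries the ethyl group, C4 carries the trimethylsilyl group and C7 carries the carbonyl oxygen. Going across the arrow, the C7-C4 bond breaks, C3-C4 rises to a double bond, C9-C3 drops to a single bond and C7-C9 rises to a double bond.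

Now take the barrier as the forecaster pictured it. The forecaster reasoned that the carbon-silicon bond would donate into the developing pi system as C4 moved toward a planar alkene carbon. It reasoned that the silicon could also accept a little density from the forming ketene. The forecaster concluded that both effects should stabilize the transition state relative to a bare cyclobutenone. The barrier was therefore expected to sit below that of the unsubstituted parent ring.

The geometry came next. The forecaster reasoned that C7-C4 would have to stretch before the twist of the ring ends advanced. The forecaster judged that opening the ring and forming the ketene would make the reaction roughly thermoneutral to mildly exothermic. It concluded that the transition state should be central, neither strongly early nor strongly late.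

With that forecast in hand, let us turn to the calculation. Energies need a convention first: unless something else is named, an energy here is an electronic energy at ωB97M-V/def2-TZVP on geometries from B3LYP-D3(BJ)/def2-SVP in the gas phase, and a barrier is counted from the minimum at the reactant end of the path. The path runs in one stage. Across the step the calculation finds a 2.9 kcal/mol reaction energy in electronic energy between the minima at the two ends of the path at ωB97M-V/def2-TZVP//B3LYP-D3(BJ)/def2-SVP in the gas phase. For the climb, the computed result is a barrier of 28.9 kcal/mol in electronic energy above the minimum at the reactant end of the path at ωB97M-V/def2-TZVP//B3LYP-D3(BJ)/def2-SVP in the gas phase. The blind forecast of 25.0 kcal/mol for the barrier in electronic energy above the minimum at the reactant end of the path at ωB97M-V/def2-TZVP//B3LYP-D3(BJ)/def2-SVP in the gas phase came out 3.9 kcal/mol too low.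

Turn now to the bond that breaks. The optimised structures show a C7-C4 distance of 1.57 Å at the reactant end of the path and a C7-C4 distance of 2.14 Å at the transition state. The forecast of 2.15 Å for C7-C4 came out 0.01 Å too long, which counts as a hit.

What remains is the look of the transition state, and for that we need the electrons. The charges are IAO charges and the bond orders are of Wiberg's kind, in the IAO basis, at B3LYP-D3(BJ)/def2-SVP. The carbonyl end of the breaking bond carries a charge of 0.38 e on C7 at the reactant end of the path and then a charge of 0.41 e on C7 at the transition state. Its partner at the silyl end carries a charge of -0.45 e on C4 at the reactant end of the path and then a charge of -0.54 e on C4 at the transition state.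

Look next at how far each bond has come. The bond that breaks stands at a C7-C4 bond order of 0.41, and C7-C4 has covered 58% of the way to its product bond order. The three bonds that change their order carry a C7-C9 bond order of 1.35, a C3-C4 bond order of 1.31 and a C9-C3 bond order of 1.39. Those readings bring us to the position of the saddle point along the path. The blind forecast that the transition state would be central holds: the transition state is central.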